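`COC(=O)[N-:4][N+:7](C)=[CH2:2].FC(F)(F)OC[C:6]#[CH:3]>>COC(=O)[N:4]1[N:7](C)[CH2:2][CH:3]=[C:6]1COC(F)(F)F`

`CCC(=O)[N-:4][N+:7](C)=[CH2:2].FC(F)(F)OC[C:6]#[CH:3]>>CCC(=O)[N:4]1[N:7](C)[CH2:2][CH:3]=[C:6]1COC(F)(F)F`

The two reactions drawn here belong to one class: read from left to right, each is a 1,3-dipolar cycloaddition of an azomethine imine to an alkyne.

Both reactions use the same alkyne and the same reacting atoms. In the alkyne, C3 is the terminal carbon and bears a hydrogen, while C6 bears a methylene group linked through oxygen to a trifluoromethyl group. The azomethine imine is a chain of three atoms with N7 at its centre. C2 is a methylene end, double-bonded to N7; N7 carries a methyl group and a positive formal charge; N4 carries an acyl group and a negative formal charge.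

In the methoxy member and the ethyl member alike, C2-C3 forms and N4-C6 forms, joining the two ends of the chain to the two alkyne carbons. No bond breaks. C2-N7 drops to a single bond, and C3-C6, drawn triple in the alkyne, is drawn double in the product.

The one change lies in the acyl group on N4. The methoxy member has a methoxy group on the carbonyl carbon, and the ethyl member has an ethyl group there. N4 takes on a new bond, the carbonyl carbon is its neighbour, and the varied group stands two bonds from N4, outside the new ring. Each product holds a five-membered ring with two adjacent nitrogens and carries no formal charge. In that ring, N4 retains the acyl group, N7 the methyl group and C6 the side chain from the alkyne.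

A barrier means, for both members, the height above the separated molecules; the kind of energy and the medium stay the same throughout: electronic energy, in the gas phase; which barrier is the lower is said only for gaps over 1.0 kcal/mol; one set of geometries, from B3LYP-D3(BJ)/def2-SVP, serves both levels.

At M06-2X/def2-TZVP one finds a barrier of 4.4 kcal/mol for the methoxy member and of 11.9 kcal/mol for the ethyl member: the methoxy member has the lower barrier, by 7.5 kcal/mol.

At ωB97M-V/def2-TZVP the calculation gives 3.0 kcal/mol for the methoxy member and 10.7 kcal/mol for the ethyl member, a gap of 7.7 kcal/mol with the methoxy member as the lower.

The change from M06-2X/def2-TZVP to ωB97M-V/def2-TZVP moves the methoxy member's barrier by -1.4 kcal/mol and the ethyl member's by -1.2 kcal/mol; the ethyl member's barrier less the methoxy member's makes a gap of +7.5 kcal/mol before the change and of +7.7 kcal/mol after, a move of 0.2 kcal/mol.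

With 259 pairs of 252 reactions of this class counted, a barrier's move has a median size of 1.0 kcal/mol, a gap's move one of 0.2 kcal/mol, and eight of ten gaps move by no more than 0.4 kcal/mol; the order that is called at M06-2X/def2-TZVP, in 197 pairs, stands at ωB97M-V/def2-TZVP in 196, is turned round in none and is too close to call in 1; this pair is among those counted.

With a further pair of the class in view, the gap at ωB97M-V/def2-TZVP is usually found within 0.4 kcal/mol of the gap at M06-2X/def2-TZVP; a barrier by itself moves by 1.0 kcal/mol in the median, at least twice as far as a gap (0.2 kcal/mol); these numbers leave aside how near either level comes to the truth.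

Worked on this pair: a move of 0.2 kcal/mol, within the allowance of 0.4 kcal/mol; the order of the two holds, with the methoxy member the lower at M06-2X/def2-TZVP as at ωB97M-V/def2-TZVP.

How often such an estimate holds was counted on some computed cases of the class; for further cases it may hold less often.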